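Two ring carbons and two alkyne carbons are the reacting atoms here, and each carries one substituent: `C[c:11]1[n:10][n:2][cH:3][n:8][n:6]1.c1csc([C:9]#[CH:1])c1>>C[C@:11]12[N:10]=[N:2][C@H:3]([N:8]=[N:6]1)[CH:1]=[C:9]2c1cccs1`.

The step drawn here, read from left to right, is a Diels-Alder reaction of an azine with an alkyne.

The azine is the tetrazine `C[c:11]1[n:10][n:2][cH:3][n:8][n:6]1`, a six-membered ring of four nitrogens and two carbons, with the nitrogens in adjacent pairs, N10 beside N2 and N6 beside N8. Each ring carbon lies between two nitrogens: C11 carries the methyl group and C3 carries a hydrogen. The alkyne is `[CH:1]#[C:9]c1cccs1`, with a terminal hydrogen on C1, while C9 carries a thiophene ring, attached through the ring carbon next to sulfur.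

Two bonds form: C11-C9 joins the methyl-bearing ring carbon to the thiophene-bearing alkyne carbon, and C3-C1 joins the two hydrogen-bearing carbons. In the tetrazine ring, C11-N10, C11-N6, N2-C3 and N8-C3 each drops to a single bond. N10-N2 and N6-N8 each rises to a double bond. C9-C1, triple in the alkyne, drops to a double bond. New in the product `C[C@:11]12[N:6]=[N:8][C@H:3]([CH:1]=[C:9]1c1cccs1)[N:2]=[N:10]2` is the two-carbon bridge between C11 and C3: C11 now bears the methyl group, N10, N6 and C9, and C3 bears its hydrogen, N2, N8 and C1.

Both barriers start from the separated molecules; B3LYP-D3(BJ)/def2-SVP is the level of geometries, harmonic frequencies and energies alike; the gases are ideal, 1 atm each, 298.15 K; in this class two molecules meet at the saddle point. To reach a free energy of activation the electronic barrier is corrected for zero-point energy, for thermal enthalpy and, through minus the temperature times its change, for entropy. The correction of +14.6 kcal/mol carries this step's electronic barrier, 12.0 kcal/mol, to the barrier in free energy, 26.6 kcal/mol. Taken alone the entropy term amounts to +14.3 kcal/mol; joining two freely moving molecules into one unit at the saddle point trades translation and rotation for vibration. 182 steps counted for the class: a median correction of +14.5 kcal/mol, four in five between +12.5 kcal/mol and +16.4 kcal/mol; this step's correction lies inside that range. An estimate for a further step of the class: its electronic barrier and 14.5 kcal/mol on top, give or take 2.0 kcal/mol; at least four counted steps in five bear that out. This step's own sum, 26.5 kcal/mol, misses the computed 26.6 kcal/mol by 0.1 kcal/mol: inside the margin. B3LYP-D3(BJ)/def2-SVP puts this step's electronic barrier too low: on the same geometries ωB97M-V/def2-TZVP gives 19.0 kcal/mol.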